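How high is the barrier when an iridium hydride complex delivers hydrogen to a ring ketone? The step is drawn here: `COc1nc(OC)c2scc([C@H]3C[C:7](=[O:1])[C@@H](CO)O3)c2n1.[IrH+:6]<-1<-2<-3<-4<-5(<-[cH]6[cH]1[cH]2[cH-]4[cH]36)[N:4](S(=O)(C)=O)CC[NH2:5]5>>COc1nc(OC)c2scc([C@H]3C[C@@H:7]([OH:1])[C@@H](CO)O3)c2n1.[Ir+:6]1<-2<-3<-4<-5([NH:5]CC[N:4]1S(C)(=O)=O)<-[cH]1[cH]2[cH]5[cH]3[cH-]41`. What happens here is the reduction of a carbonyl group by an iridium hydride and the amine bound beside it. An arrow shows a ligand atom that lends electrons to the metal, and neighbouring carbons with arrows are held side-on as one unit. Behind energies and geometries stands OrbMol v2 (a neural network potential). In the starting complex Ir6 bears cyclopentadienyl and a mesylated ethylenediamine. The charges drawn on the metal and on its ring cancel, and the complex is neutral. On the metal sit the hydride H6 and the nitrogens N4 and N5, and N5 carries H5. The carbonyl carbon C7, bonded to O1, lies in a saturated ring that holds one oxygen. A ring carbon bonded to C7 bears a hydroxymethyl group, and another ring carbon bears a fused thiophene and pyrimidine with methoxy groups. By the drawing, C7-H6 and O1-H5 form, and Ir6-H6 and N5-H5 break. At the start and at the end the two drawn molecules make up a single complex.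

The forecaster was given the drawing, the kind of step, the method and a note on the starting form, but no number. The forecaster pictured H6 pushed onto C7 while O1 held the acidic proton H5, in a concerted, six-membered, outer-sphere transfer, with the carbon-hydrogen bond running ahead of a late, inexpensive proton shift along an existing hydrogen bond. It judged the ketone fairly electrophilic, the ring oxygen and the hydroxymethyl group withdrawing electron density and ring strain favouring the change to tetrahedral at C7. The hydroxyl group seemed able to help through a hydrogen bond, and the ring substituents appeared to impose only modest steric demand. The methanesulfonyl group on N4 was taken to make the metal less hydridic while stabilising the amido product, and the cyclopentadienyl ring counted as an undemanding spectator. It reasoned that the neutral, bifunctional path needed little charge separation, which pointed to a modest barrier. The bonds lost and gained seemed almost to balance, leaving the step slightly uphill, with the alcohol hydrogen-bonded to the amido metal. That near balance led the forecaster to place the saddle moderately central for the hydride, with the carbon-hydrogen contact stretched and the metal-hydride bond lengthened only modestly.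

OrbMol v2 aims to copy ωB97M-V/def2-TZVPD, and a small network taught at this level on similar steps corrected the electronic energies. Electronic energies contain no zero-point energy, and a hydrogen moves in this step. Barriers are counted from the first minimum, in gas-phase electronic energy. This step has a barrier of 25.1 kcal/mol. Just one starting conformer and arrangement of the partners was followed. The guess for the barrier, 9.0 kcal/mol, proved 16.1 kcal/mol too low. The step ends 8.0 kcal/mol above its start, and the profile also holds a barrier that comes to 17.1 kcal/mol for the way back. For the end minus the start the guess was 2.0 kcal/mol, 6.0 kcal/mol too low. At the transition state the hydride lies nearer to carbon than to the metal but still bridges both, and the proton is on the move. C7-H6 is 1.25 Å in the transition state and 1.09 Å in the product form; the guess for C7-H6 at the transition state, 1.58 Å, came out 0.33 Å too long. Ir6-H6 runs from 1.58 Å in the reactant form to 1.81 Å at the transition state; for Ir6-H6 at the transition state the forecast was 1.73 Å, 0.08 Å too short. N5-H5 is 1.02 Å in the reactant form and 1.24 Å at the transition state, and O1-H5 is 0.97 Å in the product form. The saddle-point length of O1-H5 is left out, as the method fixes it less well. O1-C7 is 1.21 Å in the reactant form, 1.32 Å in the transition state and 1.42 Å in the product form. At the transition state the angle Ir6-H6-C7 comes to 143°, and the angle N5-H5-O1 measures 161° at the saddle point. Ir6-N5 passes from 2.13 Å through 2.08 Å at the saddle point to 1.92 Å, and Ir6-N4 is 2.09 Å in the reactant form, 2.07 Å at the saddle and 2.02 Å in the product form.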